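`O=[c:8]1[o:6][c:4](C2CCCC2)[n:1][s:5]1`

A cyclopentyl group sits on C4, joined through one of its ring carbons, and a carbonyl oxygen outside the ring sits on C8, in the reaction as drawn: `O=[c:8]1[o:6][c:4](C2CCCC2)[n:1][s:5]1>>O=[C:8]=[O:6].C1CCC([C:4]#[N+:1][S-:5])C1`. The step drawn here, read from left to right, is a loss of carbon dioxide from a 1,3,4-oxathiazol-2-one to a nitrile sulfide.

The reactant, `O=[c:8]1[o:6][c:4](C2CCCC2)[n:1][s:5]1`, is a single five-membered ring that runs from C8 to O6, on to C4, N1 and S5, and back to C8. A second ring, the cyclopentyl group, hangs off C4 by a single bond. The attached carbon of that group bears one hydrogen and has two methylene neighbours. C4 lies between O6 and N1 and has no hydrogen. C8 lies between O6 and S5, and its third neighbour is the carbonyl oxygen, which leaves C8 with no carbon attached. The reactant carries no formal charges.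

Two bonds break, C4-O6 and S5-C8, and both lie in the five-membered ring. The ring opens into two fragments, and no bond forms between atoms that were apart in the reactant. The nitrogen-sulfur bond stays in place, and so does the bond from the ring to the cyclopentyl group.

C8-O6 rises to a double bond, giving C8 two doubly bonded oxygens in `O=C=O`. C4-N1 becomes a triple bond in the open chain `[S-:5][N+:1]#[C:4]C1CCCC1`, where N1 bears a formal positive charge and S5, now at the end of the chain, a formal negative charge.

Geometries from B3LYP-D3(BJ)/def2-SVP; on them electronic energies in the gas phase, barriers from the reactant at its lowest located minimum. From M06-2X/def2-TZVP to ωB97M-V/def2-TZVP this step's barrier goes from 37.6 kcal/mol to 38.7 kcal/mol: by +1.1 kcal/mol. The class's own record, 170 steps computed alike: a median move of +1.1 kcal/mol, eight of ten from +0.7 kcal/mol to +1.2 kcal/mol: this step lies inside that span. For a next step of this class computed alike: add the class's median to the barrier at M06-2X/def2-TZVP and allow for 0.4 kcal/mol: in eight of ten or more of these steps the sum lay that near the barrier at ωB97M-V/def2-TZVP. For this step the sum is 38.7 kcal/mol and the barrier at ωB97M-V/def2-TZVP 38.7 kcal/mol: 0.0 kcal/mol apart, within the allowance; without the median added the miss is 1.1 kcal/mol; this step is one of the 170 steps counted.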